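I start with what is drawn. `[N-:2]=[N+:4]=[O:7]` is a chain of three atoms. N2 sits at one end, O7 at the other, and N4 stands between them. N2 carries the formal negative charge and N4 the formal positive one. `Brc1ccc([C:3]#[CH:6])cc1` has a carbon-carbon triple bond running from C3 to C6. C3 carries the benzene ring, with bromine at the position opposite. C6 carries one hydrogen.

The chain has two ends. The triple bond has two ends. I pair them up, and two pairings exist.

The first pairing is `[N-:2]=[N+:4]=[O:7].Brc1ccc([C:3]#[CH:6])cc1>>Brc1ccc(-[c:3]2[n:2][n:4][o:7][cH:6]2)cc1`. Here N2-C3 forms and O7-C6 forms. The aryl-bearing carbon ends up bonded to nitrogen, and I call this the substituted carbon at nitrogen path.

The second pairing is `[N-:2]=[N+:4]=[O:7].Brc1ccc([C:3]#[CH:6])cc1>>Brc1ccc(-[c:3]2[o:7][n:4][n:2][cH:6]2)cc1`. Here O7-C3 forms and N2-C6 forms. The aryl-bearing carbon ends up bonded to oxygen, and I call this the substituted carbon at oxygen path.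

Each product holds a ring of five atoms, built from the same atoms. Only the orientation differs. I keep the labels straight: on the first path C3 meets N2, on the second C3 meets O7.

Now the reasoning from the structures alone. The forecaster reasoned that the chain would be a very electron-poor dipole. It reasoned that the filled pi orbital of the alkyne should donate into the empty orbital of the dipole. The forecaster judged that C6 would be the nucleophilic end, because positive character on C3 could spread into the bromophenyl ring. It thought that N2 would be the electrophilic terminus. It thought that O7 would be the poorer acceptor. It reasoned that N2 should bond to C6 and that O7 should close onto C3. It argued that attack of N2 on C3 would be electronically disfavored. The forecaster expected that the substituted carbon at oxygen path would have the lower barrier.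

What follows is electronic energy at ωB97M-V/def2-TZVP on geometries from B3LYP-D3(BJ)/def2-SVP in the gas phase, with each barrier counted from the separated molecules, wherever nothing else is named.

The blind forecast that the substituted carbon at oxygen path would have the lower barrier does not hold: the barrier in electronic energy above the separated molecules at ωB97M-V/def2-TZVP//B3LYP-D3(BJ)/def2-SVP in the gas phase on the substituted carbon at nitrogen path, 30.0 kcal/mol, and that on the substituted carbon at oxygen path, 29.1 kcal/mol, are about the same.

What does each path look like at its saddle point? I take them one at a time. On either path the reacting atoms form a ring of five atoms at the transition state.

I begin with the substituted carbon at nitrogen path. Its optimised structure has lengths of 2.10 Å for O7-C6 and 2.08 Å for N2-C3 at the transition state of the substituted carbon at nitrogen path.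

I turn to the substituted carbon at oxygen path. Its optimised structure has lengths of 2.22 Å for O7-C3 and 1.99 Å for N2-C6 at the transition state of the substituted carbon at oxygen path.

I have two pairs of lengths now. Next I want to know how far the bonds have changed. By bond order is meant the Wiberg bond order in the IAO basis, at B3LYP-D3(BJ)/def2-SVP.

Is one saddle point further along than the other? The mean share of their change in bond order that the two forming bonds have made at the transition state of the substituted carbon at nitrogen path, 27%, and that at the transition state of the substituted carbon at oxygen path, 26%, are about the same.

Where do the saddle points sit on their paths? The transition state is early in both paths.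

Are the two forming bonds in balance? I set the paths side by side once more. The synchronicity at the transition state of the substituted carbon at nitrogen path, 0.92, is larger than that at the transition state of the substituted carbon at oxygen path, 0.80.

I stay a moment with the first path and its own pair of bonds. N2-C3 and O7-C6 are about equally far along at the transition state of the substituted carbon at nitrogen path.

Back to the two barriers, and the gap between them. The barrier in electronic energy above the separated molecules at ωB97M-V/def2-TZVP//B3LYP-D3(BJ)/def2-SVP in the gas phase of the substituted carbon at oxygen path and that of the substituted carbon at nitrogen path lie 0.9 kcal/mol apart, which counts as about the same.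

I commit to that reading. The substituted carbon at oxygen path and the substituted carbon at nitrogen path lie too close to name a winner.

Now the products. Both rings lie at the far end of the step, and I compare them from the same starting molecules. The reaction energy in electronic energy between the separate, relaxed molecules of the two sides at ωB97M-V/def2-TZVP//B3LYP-D3(BJ)/def2-SVP in the gas phase on the substituted carbon at oxygen path, -46.0 kcal/mol, is lower than that on the substituted carbon at nitrogen path, -44.8 kcal/mol.

One check remains: the method that supplied the geometries. The barrier in electronic energy above the separated molecules at B3LYP-D3(BJ)/def2-SVP in the gas phase on the substituted carbon at nitrogen path, 24.5 kcal/mol, is higher than that on the substituted carbon at oxygen path, 23.2 kcal/mol.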